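One starting structure, two products. One path I write as `C[C:7]1=[CH:1][C:6](=O)[C@:5]1(C)Oc1ccccc1>>C/[C:7]([CH:1]=[C:6]=O)=[C:5](/C)Oc1ccccc1`. The other I write as `C[C:7]1=[CH:1][C:6](=O)[C@:5]1(C)Oc1ccccc1>>C/[C:7]([CH:1]=[C:6]=O)=[C:5](\C)Oc1ccccc1`. The left side is identical in both. The right side differs in one thing, the name of the alkene: one path is the E-alkene path, the other the Z-alkene path.

I read the reactant now. It is a four-membered ring. C6 carries the carbonyl oxygen. C1 carries one hydrogen and is double-bonded to C7. C7 carries a methyl group. C5 is the stereocentre, and it carries a methyl group and the phenoxy group. C5 closes the ring through its bonds to C6 and C7.

Now I commit to the bond changes. C6-C5 breaks. The ring opens there, and a chain is left. C6-C1 rises to a double bond. C6 keeps its oxygen, and that gives a carbon with two double bonds. C7-C5 rises to a double bond. C1-C7 drops to a single bond. No atom moves from one carbon to another. The phenoxy group stays on C5. I check this against both drawn reactions, and the bond changes are the same on each. The E or Z name is the whole of the drawn difference.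

That leaves me with open questions. How far has C6-C5 stretched at each transition state? Where along each path does the saddle point stand? How high is each barrier? Which alkene goes with which barrier? How does each product stand against the reactant?

I fix my terms now. By bond order is meant the Wiberg bond order in the IAO basis, at B3LYP-D3(BJ)/def2-SVP.

Now the two transition states. Side by side, the two paths are about the same in the C6-C5 distance and the share of its change in bond order that C6-C5 has made, all at the transition state. As for the place of the saddle point along the path, the transition state is central in both paths.

What remains is the energy, and I need its convention. What follows is electronic energy at ωB97M-V/def2-TZVP on geometries from B3LYP-D3(BJ)/def2-SVP in the gas phase, with each barrier counted from the reactant at its lowest located minimum, wherever nothing else is named.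

Both paths start from the one reactant, and I can set their barriers next to each other. Going from the E-alkene path to the Z-alkene path raises the barrier in electronic energy above the reactant at its lowest located minimum at ωB97M-V/def2-TZVP//B3LYP-D3(BJ)/def2-SVP in the gas phase by 11.6 kcal/mol, from 27.6 kcal/mol to 39.2 kcal/mol. I can now place the verdict on the two. The E-alkene path is favoured over the Z-alkene path, of the paths computed.

I move on to the end of each path and ask how each product stands against the reactant. In the calculation, the reaction energy in electronic energy between the reactant and the product, each at its lowest located minimum at ωB97M-V/def2-TZVP//B3LYP-D3(BJ)/def2-SVP in the gas phase on the E-alkene path, 0.3 kcal/mol, is higher than that on the Z-alkene path, -1.2 kcal/mol.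

I take the pair of barriers once more, this time from the method that made the geometries. The barrier in electronic energy above the reactant at its lowest located minimum at B3LYP-D3(BJ)/def2-SVP in the gas phase on the E-alkene path, 24.4 kcal/mol, is lower than that on the Z-alkene path, 36.0 kcal/mol.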